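`CC(=O)O/[CH:7]=[CH:1]/[CH:6]=[CH:4]/C.C/[CH:9]=[CH:5]/[N+](=O)[O-]`

Two carbon-carbon bonds have to be made here: C4-C9 forms and C7-C5 forms. No bond is broken outright. Look at the diene `CC(=O)O/[CH:7]=[CH:1]/[CH:6]=[CH:4]/C`: C7 carries the acetoxy group, C4 carries a methyl group, and C1 and C6 lie between them. In the nitroalkene `C/[CH:9]=[CH:5]/[N+](=O)[O-]`, C5 carries the nitro group and C9 a methyl group. As the two ends of the diene join the two alkene carbons, C4-C6 drops to a single bond, C1-C7 drops to a single bond and C9-C5 drops to a single bond, while C6-C1 rises to a double bond. The product `CC(=O)O[C@@H]1C=C[C@H](C)[C@@H](C)[C@@H]1[N+](=O)[O-]` is a cyclohexene with four neighbouring stereocentres, the nitro-bearing carbon next to the acetoxy-bearing one.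

At the saddle point the reacting atoms form a ring of six atoms, and the approach is endo. That saddle point and the minima on both sides were optimised at B3LYP-D3(BJ)/def2-SVP; each other level named below is a single point on those structures.

How high is the climb to this saddle point, and how does the number differ with the level that is named beside it? A word on conventions comes before any energy: what follows is electronic energy at B3LYP-D3(BJ)/def2-SVP in the gas phase wherever nothing else is named, with each barrier counted from the separated molecules. The geometry's own level yields a barrier of 6.7 kcal/mol in electronic energy above the separated molecules at B3LYP-D3(BJ)/def2-SVP in the gas phase. For the step as a whole it yields a reaction energy in electronic energy between the separate, relaxed molecules of the two sides at B3LYP-D3(BJ)/def2-SVP in the gas phase that comes to -41.7 kcal/mol.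

What comes out with the same family of levels and another basis set? With the dispersion term kept, the single points return a barrier of 6.9 kcal/mol in electronic energy above the separated molecules at B3LYP-D3(BJ)/6-31G(d)//B3LYP-D3(BJ)/def2-SVP in the gas phase. As for the shift, set against B3LYP-D3(BJ)/def2-SVP, B3LYP-D3(BJ)/6-31G(d)//B3LYP-D3(BJ)/def2-SVP moves the barrier, counted from the separated molecules, by 0.2 kcal/mol, which counts as about the same, both in electronic energy in the gas phase. With that term left off, the result is a barrier of 21.0 kcal/mol in electronic energy above the separated molecules at B3LYP/6-31G(d)//B3LYP-D3(BJ)/def2-SVP in the gas phase. Here set against B3LYP-D3(BJ)/def2-SVP, B3LYP/6-31G(d)//B3LYP-D3(BJ)/def2-SVP raises the barrier, counted from the separated molecules, by 14.3 kcal/mol, both in electronic energy in the gas phase.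

Next in line is a level of another name, for which the calculation finds a barrier of 10.2 kcal/mol in electronic energy above the separated molecules at PBE0-D3(BJ)/def2-TZVP//B3LYP-D3(BJ)/def2-SVP in the gas phase. In this case set against B3LYP-D3(BJ)/def2-SVP, PBE0-D3(BJ)/def2-TZVP//B3LYP-D3(BJ)/def2-SVP raises the barrier, counted from the separated molecules, by 3.5 kcal/mol, both in electronic energy in the gas phase.

The remaining two levels share a name and differ in basis set. For one of them, set against B3LYP-D3(BJ)/def2-SVP, ωB97X-D/6-311+G(d,p)//B3LYP-D3(BJ)/def2-SVP raises the barrier, counted from the separated molecules, by 6.9 kcal/mol, both in electronic energy in the gas phase. For the other, set against B3LYP-D3(BJ)/def2-SVP, ωB97X-D/def2-TZVP//B3LYP-D3(BJ)/def2-SVP raises the barrier, counted from the separated molecules, by 9.7 kcal/mol, both in electronic energy in the gas phase.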